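Question: how does the barrier of the ring closure of `C[C:7](=[C:3]=O)C/[CH:9]=[CH:2]\N` to `CC12CC1C(N)C2=O` move when the level of theory is changed while the optimised structures are kept?

Two bonds have to be made: C7-C9 forms and C2-C3 forms. No bond of the drawn structure is broken outright. With labels the reactant is `C[C:7](C/[CH:9]=[CH:2]\N)=[C:3]=O`. C7 carries a methyl group and a methylene group, and it is doubly bonded to C3, which in turn is doubly bonded to oxygen. The methylene group leads on to C9, and C9 is doubly bonded to C2, the carbon that bears the amino group. In the product `C[C:7]12C[CH:9]1[CH:2](N)[C:3]2=O` C7-C3 drops to a single bond and C2-C9 drops to a single bond. C3 keeps its double bond to oxygen. The four carbons C7, C9, C2 and C3 now make a four-membered ring, and C7, the methylene carbon and C9 make a three-membered ring that shares the new bond with it. At the saddle point the reacting atoms form a ring of four atoms.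

The structures say which bonds change; they give no height for the climb. How high is the barrier at the level of the geometry, and what do the other levels give for the same stationary points? How does the product minimum lie against the reactant minimum? An energy needs its convention: the level is B3LYP-D3(BJ)/def2-SVP in the gas phase and the energies are given in electronic energy, unless something else is named; a barrier is counted from the minimum at the reactant end of the path.

For the climb, the calculation gives a barrier of 34.3 kcal/mol in electronic energy above the minimum at the reactant end of the path at B3LYP-D3(BJ)/def2-SVP in the gas phase. Across the levels, with the saddle point and the minima on both sides kept as optimised at B3LYP-D3(BJ)/def2-SVP, the barrier in electronic energy above the minimum at the reactant end of the path in the gas phase comes to 34.5 kcal/mol at B3LYP/def2-SVP, 37.4 kcal/mol at M06-2X/def2-TZVP, 36.1 kcal/mol at ωB97M-V/def2-TZVP and 34.3 kcal/mol at B3LYP-D3(BJ)/def2-SVP.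

Now the two ends of the path. The calculation gives a reaction energy of 8.6 kcal/mol in electronic energy between the minima at the two ends of the path at B3LYP-D3(BJ)/def2-SVP in the gas phase. With the dispersion term left out it gives a reaction energy of 8.4 kcal/mol in electronic energy between the minima at the two ends of the path at B3LYP/def2-SVP//B3LYP-D3(BJ)/def2-SVP in the gas phase. The next functional yields a reaction energy of 5.3 kcal/mol in electronic energy between the minima at the two ends of the path at M06-2X/def2-TZVP//B3LYP-D3(BJ)/def2-SVP in the gas phase. The last one yields a reaction energy of 4.1 kcal/mol in electronic energy between the minima at the two ends of the path at ωB97M-V/def2-TZVP//B3LYP-D3(BJ)/def2-SVP in the gas phase.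

There remain the shifts of the barrier against the level of the geometry, in the same order. As for the dispersion term, at B3LYP-D3(BJ)/def2-SVP, in electronic energy, the D3(BJ) dispersion term moves the barrier, counted from the minimum at the reactant end of the path, by 0.2 kcal/mol, which counts as about the same. Going from B3LYP-D3(BJ)/def2-SVP to M06-2X/def2-TZVP//B3LYP-D3(BJ)/def2-SVP, in electronic energy in the gas phase, raises the barrier, counted from the minimum at the reactant end of the path, by 3.1 kcal/mol. Going from B3LYP-D3(BJ)/def2-SVP to ωB97M-V/def2-TZVP//B3LYP-D3(BJ)/def2-SVP, in electronic energy in the gas phase, raises the barrier, counted from the minimum at the reactant end of the path, by 1.8 kcal/mol.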